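`C[O:8][C:9]#N.O[C:6](O)=[O:5]`

Ring first: at the saddle point the reacting atoms form a ring of four atoms, O8, C9, O5 and C6, and the reaction is `C[O:8][C:9]#N.O[C:6](O)=[O:5]>>C[O:8][C:6](O)(O)[O:5][C:9]#N`.

Going through the drawn structures. In `C[O:8][C:9]#N`, O8 carries the methyl group on one side and C9, the carbon of the cyano group, on the other. In `[O:5]=[C:6](O)O`, C6 carries two hydroxy groups and is double-bonded to O5. In `C[O:8][C:6](O)(O)[O:5][C:9]#N`, C6 carries four oxygens: O8 with its methyl group, the two hydroxy oxygens, and O5, which now carries the cyano group. Reading across the arrow, O8-C6 forms and C9-O5 forms. O8-C9 breaks. C6-O5 drops to a single bond. So the cyano group has changed oxygens, and the methoxy oxygen now sits on C6.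

The geometries come from one level: the saddle point and the minima on both sides were optimised at B3LYP-D3(BJ)/def2-SVP, in gas phase. Every other level here is a single point on those geometries. Three of them to go through: B3LYP/def2-SVP, M06-2X/def2-TZVP and ωB97M-V/def2-TZVP. Open questions for my later self: how high is this barrier? In which direction, and by how much, does each single-point level differ from the level of the geometries?

Convention for everything below: barriers are counted from the separated molecules; unless something else is named they are given in electronic energy, in the gas phase, at B3LYP-D3(BJ)/def2-SVP.

Shifts go down first, in the order of the three names above. The first shift keeps the basis set. Going from B3LYP-D3(BJ)/def2-SVP to B3LYP/def2-SVP//B3LYP-D3(BJ)/def2-SVP, in electronic energy in the gas phase, raises the barrier, counted from the separated molecules, by 4.1 kcal/mol. The second changes functional and basis set at once. Going from B3LYP-D3(BJ)/def2-SVP to M06-2X/def2-TZVP//B3LYP-D3(BJ)/def2-SVP, in electronic energy in the gas phase, raises the barrier, counted from the separated molecules, by 4.4 kcal/mol. The third also changes both. Going from B3LYP-D3(BJ)/def2-SVP to ωB97M-V/def2-TZVP//B3LYP-D3(BJ)/def2-SVP, in electronic energy in the gas phase, raises the barrier, counted from the separated molecules, by 2.9 kcal/mol.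

Now the barriers themselves, in that same order, behind the level of the geometries. Keeping the structures of the saddle point and of the minima on both sides as B3LYP-D3(BJ)/def2-SVP gave them, the barrier in electronic energy above the separated molecules in the gas phase is 57.1 kcal/mol at B3LYP-D3(BJ)/def2-SVP, 61.1 kcal/mol at B3LYP/def2-SVP, 61.5 kcal/mol at M06-2X/def2-TZVP and 60.0 kcal/mol at ωB97M-V/def2-TZVP.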